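The forecaster thought of one thing on seeing the structures: the five-membered ring on the left of the arrow and what could leave it. The drawing is `COC(=O)[C:5]1=[C:4](C(=O)OC)[N:2](C)[C:3](=[O:7])[C:1]1=[O:6]>>COC(=O)[C:5](/[C:4](C(=O)OC)=[N:2]/C)=[C:1]=[O:6].[C-:3]#[O+:7]`. The step drawn here, read from left to right, is a loss of carbon monoxide from a pyrrole-2,3-dione to an imidoylketene.

What can be read from the drawing alone? The ring is made of N2, C3, C1, C5 and C4. C3 carries O7 and C1 carries O6, so the two carbonyl carbons are neighbours. N2 bears a methyl group, and C4 and C5 each bear an ester group. N2-C3 and C3-C1 break. On the right, C3 and O7 stand apart as carbon monoxide. The open chain must then rearrange its bonds: N2-C4 rises to a double bond, C1-C5 rises to a double bond, and C5-C4 drops to a single bond, while in the departing carbon monoxide C3-O7 rises to a triple bond.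

How far should each breaking bond stretch at the top of the climb? The forecaster reasoned that C3-C1 would stretch farthest because two neighbouring carbonyl carbons should repel each other. The forecaster thought that N2-C3 had partial double-bond character as an amide bond, and it reasoned that this bond would stretch only moderately. What should the barrier be? The forecaster reasoned that the two ester groups would lower it by accepting electron density along the chain, and it judged that this step would still need strong heating. Where on the path should the transition state lie? The forecaster argued that the new pi system would have to take shape before the small fragment departed, and it concluded that the transition state would be late.

Now the calculation, and the plainest matter comes before any figure: is this one event? The path has a single stage, and the transition state carries a single imaginary frequency of 199i cm-1.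

How high is that point? Unless something else is named, an energy here is an electronic energy at ωB97M-V/def2-TZVP on geometries from B3LYP-D3(BJ)/def2-SVP in the gas phase, and a barrier is counted from the reactant at its lowest located minimum. The climb comes out as a 39.8 kcal/mol barrier in electronic energy above the reactant at its lowest located minimum at ωB97M-V/def2-TZVP//B3LYP-D3(BJ)/def2-SVP in the gas phase. The blind forecast of 34.0 kcal/mol for the barrier in electronic energy above the reactant at its lowest located minimum at ωB97M-V/def2-TZVP//B3LYP-D3(BJ)/def2-SVP in the gas phase lies 5.8 kcal/mol under the calculated value. And what separates the two ends of the path? The calculation arrives at a reaction energy in electronic energy between the separate, relaxed molecules of the two sides at ωB97M-V/def2-TZVP//B3LYP-D3(BJ)/def2-SVP in the gas phase that comes to 26.4 kcal/mol.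

Next, the geometry, one bond at a time. The path opens with N2-C3 measuring 1.40 Å at the reactant end of the path, and the transition state has N2-C3 measuring 2.11 Å at the transition state. The forecast of 1.78 Å for N2-C3 is 0.33 Å shorter than the calculated value. Now the bond between the two carbonyl carbons: the path opens with C3-C1 measuring 1.57 Å at the reactant end of the path, and the transition state has C3-C1 measuring 2.28 Å at the transition state. The forecast of 2.05 Å for C3-C1 is 0.23 Å shorter than the calculated value.

Which of the two motions carries the crossing itself? N2-C3 makes up 39% of the stretching of the two breaking bonds in the imaginary mode, and C3-C1 makes up 61% of the stretching of the two breaking bonds in the imaginary mode.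

Lengths alone leave open what has happened to the electrons, so what do the bonds and atoms report? The charges are IAO charges and the bond orders are of Wiberg's kind, in the IAO basis, at B3LYP-D3(BJ)/def2-SVP. On C3, the path opens with a charge of 0.38 e on C3 at the reactant end of the path, and the transition state has a charge of 0.18 e on C3 at the transition state. On C1, the path opens with a charge of 0.31 e on C1 at the reactant end of the path, and the transition state has a charge of 0.46 e on C1 at the transition state. The optimised structure shows a bond order of 1.75 for N2-C4, a bond order of 1.42 for C1-C5 and a bond order of 1.09 for C5-C4. The two carbonyl groups show a bond order of 2.34 for C3-O7 and a bond order of 2.05 for C1-O6. The breaking bonds themselves show a bond order of 0.29 for N2-C3 and a bond order of 0.24 for C3-C1.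

How far along is that? N2-C3 has covered 73% of the way to its product bond order, and C3-C1 has covered 72% of the way to its product bond order. The two breaking bonds have made 73% of their change in bond order on average, and the calculation assigns a synchronicity of 1.00 at the transition state. The blind forecast that the transition state would be late holds: this is a late transition state.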